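A student asks: when this compound comes apart, which bonds change, and how high is the barrier on the way?

Let us take it slowly and start with what the drawing itself tells us. `C[S@:9](=[O:3])[S:4][CH2:2]c1cc(F)cc(F)c1>>C[S:9][OH:3].Fc1cc(F)cc([CH:2]=[S:4])c1`

Look at the left side. S9 carries a methyl group, the oxygen O3 and the second sulfur, S4. S4 is joined to C2. C2 carries H2, a second hydrogen and a phenyl ring with two fluorine atoms, each meta to C2. On the right side stand two molecules, `C[S:9][OH:3]` and `Fc1cc(F)cc([CH:2]=[S:4])c1`. The former H2 now sits on O3, and S9 keeps its methyl group and O3. C2 keeps the ring and its second hydrogen, and S4 is now bound to C2 alone.

Comparing the two sides, you can count the drawn changes. H2-O3 forms, while H2-C2 and S4-S9 break. C2-S4 rises to a double bond, and S9-O3 drops to a single bond.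

The step drawn here, read from left to right, is a syn elimination of a thiosulfinate over five centres, giving a thiocarbonyl compound and a sulfenic acid.

At the transition state the reacting atoms C2, S4, S9, O3 and H2 form a ring of five atoms. That leaves some open matters, and we can take them in turn along the path. Two conventions come first.

What follows is electronic energy at B3LYP-D3(BJ)/def2-SVP in the gas phase wherever nothing else is named, with each barrier counted from the minimum at the reactant end of the path. Bond orders are Wiberg bond orders in the IAO basis and charges are IAO charges.

Keep your eye on H2, between C2 and O3, and on S4-S9. At 1% of the stretch of the path in which the bonds change the electronic energy at B3LYP-D3(BJ)/def2-SVP in the gas phase is 3.0 kcal/mol above the minimum at the reactant end of the path, with H2-O3 at 1.95 Å (bond order 0.06), H2-C2 at 1.11 Å (0.87), S4-S9 at 2.30 Å (0.69).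

Where does the transition state lie? The transition state comes at 50% of the stretch of the path in which the bonds change. The climb up to it comes out as a barrier in electronic energy above the minimum at the reactant end of the path at B3LYP-D3(BJ)/def2-SVP in the gas phase that comes to 13.6 kcal/mol. Beside it stands a barrier in electronic energy above the minimum at the reactant end of the path at ωB97M-V/def2-TZVP//B3LYP-D3(BJ)/def2-SVP in the gas phase that comes to 23.9 kcal/mol.

Along the path the bonds change in one stage. Do H2-C2 and H2-O3 change at the same moment, or one after the other? Along the path H2-C2 and H2-O3 change together.

And how far have the bond changes come at the transition state? Judged by how far the bond changes have come at the transition state, 51% on average (under 40% early, over 60% late), the transition state is central; the per cent of the stretch says where it lies on the way, which is another measure.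

What about S4-S9, the bond between the two sulfur atoms? S4-S9 reaches half of its change at 51% of the stretch of the path in which the bonds change.

Now return to H2 on its way to O3, and look at S4-S9 once more. At 76% of the stretch of the path in which the bonds change the electronic energy at B3LYP-D3(BJ)/def2-SVP in the gas phase is 7.0 kcal/mol above the minimum at the reactant end of the path, with H2-O3 at 1.00 Å (bond order 0.75), H2-C2 at 1.80 Å (0.11), S4-S9 at 2.65 Å (0.25).

The point at 76% of that stretch is not the path's end: its energy stands 3.2 kcal/mol above the minimum at the product end of the path. The step carries a reaction energy of 3.8 kcal/mol in electronic energy between the minima at the two ends of the path at B3LYP-D3(BJ)/def2-SVP in the gas phase. The def2-SVP basis is too small for the bonds of oxidised sulfur. This step's reaction energy is better taken from ωB97M-V/def2-TZVP, which on the same geometries gives +15.0 kcal/mol.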